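The forecaster could see the two structures, the bonds that change, the level and the medium. It could not see a single computed number. It had to reason from atoms and bonds alone.

The step as drawn is `C[C:2]1(C)[CH:3]=[CH:1][C:4](c2ccoc2)=[CH:6][S:8]1>>C[C:2](C)=[CH:3]/[CH:1]=[C:4](/c1ccoc1)[CH:6]=[S:8]`. As drawn, from left to right, this step is a six-electron ring opening of a 2H-thiopyran, in which the bond from sulfur to the saturated ring carbon breaks, to an open-chain thiocarbonyl compound with a cis middle double bond.

What can be read off the drawing? The reactant is a ring of six atoms, five carbons and one sulfur. C2 is the saturated ring carbon: it carries two methyl groups and is joined to S8 and C3. C3 and C1 share one ring double bond, C4 and C6 share the other, and C4 carries the furyl group. On opening, S8-C2 breaks. S8-C6, C2-C3 and C1-C4 each rise to a double bond, while C3-C1 and C4-C6 each drop to a single bond. The open chain thus ends in a carbon-sulfur double bond at C6, and the two methyl groups now sit on a carbon-carbon double bond at C2.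

What would a reader of these structures make of the step? The forecaster reasoned that a bond to a tertiary carbon should be long and weak. It thought that the two methyl groups would stabilize the alkene forming at C2. It expected the furyl group on C4 to lower the transition state somewhat. The large, soft sulfur was thought to let that bond stretch far before the electrons reorganized. The forecaster argued that a carbon-sulfur double bond would be weak beside the ring bond it would replace, and that the open form should lie above the ring. An uphill step of this kind should have its transition state shifted toward the product. The forecaster concluded that the transition state should be late, with S8-C2 far stretched. It guessed a figure for that separation and a figure for the barrier.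

How far does the ring bond stretch? The answer starts from the saddle point of the path. The saddle point has a single imaginary frequency of 255i cm-1, and the path has a single stage. The optimised structures hold S8-C2 at 1.86 Å at the reactant end of the path and then S8-C2 at 2.65 Å at the transition state. The forecast of 2.45 Å for S8-C2 is 0.20 Å shorter than the calculated value.

How much does the opening cost? Three things come under this question: the gap between the two ends, the medium and the method. Energies are given in electronic energy at ωB97M-V/def2-TZVP//B3LYP-D3(BJ)/def2-SVP in the gas phase and a barrier is counted from the minimum at the reactant end of the path, unless something else is named. The opening carries a reaction energy that comes to 25.0 kcal/mol between the minima at the two ends of the path, in electronic energy at ωB97M-V/def2-TZVP//B3LYP-D3(BJ)/def2-SVP in the gas phase. The medium comes next. Going from the gas phase to the SMD (solvation model based on density) continuum model of acetonitrile at B3LYP-D3(BJ)/def2-SVP, in electronic energy, moves the barrier, counted from the reactant at its lowest located minimum, by 0.2 kcal/mol: the two values count as about the same. Going from the gas phase to the SMD (solvation model based on density) continuum model of toluene at B3LYP-D3(BJ)/def2-SVP, in electronic energy, moves the barrier, counted from the reactant at its lowest located minimum, by 0.2 kcal/mol: the two values count as about the same. Now the method. Keeping the structures of the saddle point and of the minima on both sides as B3LYP-D3(BJ)/def2-SVP gave them, the barrier in electronic energy above the minimum at the reactant end of the path in the gas phase is 23.5 kcal/mol at B3LYP-D3(BJ)/def2-SVP, 22.9 kcal/mol at B3LYP-D3(BJ)/6-31G(d), 30.4 kcal/mol at M06-2X/def2-TZVP, 27.6 kcal/mol at PBE0-D3(BJ)/def2-SVP and 31.9 kcal/mol at ωB97M-V/def2-TZVP. The blind forecast of 28.0 kcal/mol for the barrier in electronic energy above the minimum at the reactant end of the path at ωB97M-V/def2-TZVP//B3LYP-D3(BJ)/def2-SVP in the gas phase lies 3.9 kcal/mol under the calculated value.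

What does the saddle point look like? By bond order is meant the Wiberg bond order in the IAO basis, by charge the IAO charge, at B3LYP-D3(BJ)/def2-SVP. At the two ends of the ring bond, S8 shows a charge of 0.17 e on S8 at the reactant end of the path and then a charge of -0.06 e on S8 at the transition state. C2 shows a charge of -0.01 e on C2 at the reactant end of the path and then a charge of 0.13 e on C2 at the transition state. The bonds drawn double in the open chain stand at a bond order of 1.57 for S8-C6, a bond order of 1.46 for C2-C3 and a bond order of 1.38 for C1-C4. The pair drawn double in the ring stand at a bond order of 1.38 for C3-C1 and a bond order of 1.32 for C4-C6. The ring bond itself stands at a bond order of 0.27 for S8-C2, and S8-C2 has made 75% of its change in bond order. On its place along the path, the blind forecast that the transition state would be late holds: this is a late transition state.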